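Groups around the reacting atoms, straight off the drawing: `CC(=O)[N-:4][N+:5](C)=[CH2:3].COC[C:7]#[CH:1]>>COC[C:7]1=[CH:1][CH2:3][N:5](C)[N:4]1C(C)=O`. The step drawn here, read from left to right, is a 1,3-dipolar cycloaddition of an azomethine imine to an alkyne.

In `CC(=O)[N-:4][N+:5](C)=[CH2:3]`, the three reacting atoms of the azomethine imine run C3, N5, N4. C3 is a bare methylene end: it carries two hydrogens and is double-bonded to N5. N5 is the central atom, drawn with the formal positive charge, and its third substituent is a methyl group. N4 is drawn with the formal negative charge and carries an acetyl group, with the carbonyl carbon bonded directly to N4. None of the changing bonds touches that acetyl group. The molecule is neutral overall, its two formal charges sitting on neighbouring nitrogens.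

In the alkyne `COC[C:7]#[CH:1]`, C1 is the terminal carbon and carries one hydrogen. C7 is the internal carbon and carries a methoxymethyl group, attached through that group's methylene carbon.

Two bonds form: C3-C1 joins the methylene end to the terminal alkyne carbon, and N4-C7 joins the acetyl-bearing nitrogen to the substituted alkyne carbon. C3-N5 drops to a single bond. C1-C7, triple as drawn in the alkyne, is a double bond in the product.

The product `COC[C:7]1=[CH:1][CH2:3][N:5](C)[N:4]1C(C)=O` is a neutral five-membered ring holding two adjacent nitrogens. Both formal charges are gone; C7 now bears N4 and the methoxymethyl group, C1 bears C3 and its hydrogen, N4 keeps the acetyl group and N5 the methyl group.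

Gas phase, electronic energies, barriers from the separated molecules; the geometries come from B3LYP-D3(BJ)/def2-SVP. At B3LYP-D3(BJ)/def2-SVP this step's barrier is 6.6 kcal/mol, at B3LYP-D3(BJ)/def2-TZVP 9.9 kcal/mol: a move by +3.3 kcal/mol. Of its class 53 steps are computed alike: for them that move has a median of +3.3 kcal/mol, and eight of ten lie between +2.9 kcal/mol and +4.3 kcal/mol: this step lies inside that span. In eight of ten or more of these steps the class's median, added to the barrier at B3LYP-D3(BJ)/def2-SVP, gave the barrier at B3LYP-D3(BJ)/def2-TZVP to within 1.0 kcal/mol: on a next step of the class computed alike allow for that much. Held against this step: the sum, 9.9 kcal/mol, lies 0.0 kcal/mol from the barrier at B3LYP-D3(BJ)/def2-TZVP, 9.9 kcal/mol: inside the allowance.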